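`C/[N:1]=[N+:8](\C)[N-:7]C(=O)C(F)(F)F.C[CH:3]=[CH2:4]>>C[N:1]1[N:8](C)[N:7](C(=O)C(F)(F)F)[C@@H:3](C)[CH2:4]1`

`COC(=O)[N-:7]/[N+:8](C)=[N:1]/C.C[CH:3]=[CH2:4]>>COC(=O)[N:7]1[N:8](C)[N:1](C)[CH2:4][C@@H:3]1C`

The two reactions drawn here belong to one class: read from left to right, each is a 1,3-dipolar cycloaddition of an azimine to an alkene.

In both reactions the alkene is propene, in which C3 carries the methyl group and is doubly bonded to the terminal methylene carbon C4. The azimine in both is a chain of three nitrogen atoms. N1, at one end, carries a methyl group and is doubly bonded to N8. N8, the middle atom, carries another methyl group and the formal positive charge. N7, at the other end, carries the formal negative charge and a carbonyl-linked group. Two bonds form, N1-C4 and N7-C3, and none breaks outright. N1-N8 drops to a single bond, C4-C3 drops to a single bond, and the formal charges on N8 and N7 are gone in the drawn product. The one group that changes stands on N7, an atom that gains a bond. In the trifluoroacetyl member its carbonyl carbon bears a trifluoromethyl group; in the methoxycarbonyl member that carbon bears a methoxy group. Each product is a neutral, saturated five-membered ring of three nitrogen atoms and two carbon atoms. Its ring runs N1, N8, N7, C3, C4, and every substituent stays on its atom.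

Gaps of 1.0 kcal/mol or less are left uncalled; for either member a barrier is the height above the separated molecules; one set of geometries, from B3LYP-D3(BJ)/def2-SVP, serves both levels; the numbers compared are electronic energies in the gas phase. At B3LYP-D3(BJ)/def2-SVP the calculation gives 4.5 kcal/mol for the trifluoroacetyl member and 4.2 kcal/mol for the methoxycarbonyl member; with 0.3 kcal/mol between the two, the barriers are too close to call. At ωB97M-V/def2-TZVP one finds a barrier of 12.6 kcal/mol for the trifluoroacetyl member and of 11.2 kcal/mol for the methoxycarbonyl member; the gap is 1.4 kcal/mol, and the lower barrier is the methoxycarbonyl member's. With the change of level the trifluoroacetyl member's barrier moves by +8.1 kcal/mol and the methoxycarbonyl member's by +7.0 kcal/mol; the gap between the two, counted as the methoxycarbonyl member's barrier less the trifluoroacetyl member's, changes from -0.3 kcal/mol to -1.4 kcal/mol, by 1.1 kcal/mol. Over 189 counted pairs, made of 162 reactions of this class, 7.7 kcal/mol is the median size of a barrier's move and 0.8 kcal/mol that of a gap's; eight of ten gaps move by 1.4 kcal/mol or less; the order that is called at B3LYP-D3(BJ)/def2-SVP, in 117 pairs, stands at ωB97M-V/def2-TZVP in 91, is turned round in none and is too close to call in 26; this pair is among those counted. Turning to a further pair of the class, the gap at ωB97M-V/def2-TZVP is usually found within 1.4 kcal/mol of the gap at B3LYP-D3(BJ)/def2-SVP; against a gap's 0.8 kcal/mol, a barrier's own median move is 7.7 kcal/mol: twice as much or more; what is counted is how the change of level carries through a pair, not the error of either level. This pair's gap moves by 1.1 kcal/mol, within the 1.4 kcal/mol that eight of ten keep; the order of the two is too close to call at B3LYP-D3(BJ)/def2-SVP and called at ωB97M-V/def2-TZVP, with the methoxycarbonyl member the lower.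

How often such an estimate holds was counted on some computed cases of the class; for further cases it may hold less often.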